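Which groups sit on and next to the reacting atoms? The reaction as drawn is `[CH3:4][OH:7].COC[C:9](C(OC)OC)=[O:5]>>[CH2:4]=[O:7].COC[C@H:9](C(OC)OC)[OH:5]`.

As drawn, from left to right, this step is an uncatalysed transfer of two hydrogens from an alcohol to a carbonyl group.

What does each partner bring? The alcohol `[CH3:4][OH:7]` is methanol. Its carbon, C4, bears H4, two further hydrogens and O7, and O7 bears H7. No other group stands on C4 or O7. The carbonyl partner `COC[C:9](=[O:5])C(OC)OC` is a ketone with three methoxy groups, none of them on C9. C9 is the carbonyl carbon, doubly bonded to O5, and it bears no hydrogen. On one side of C9 stands a methoxymethyl group: a methylene carbon with one methoxy group. On the other side stands a dimethoxymethyl group: a carbon with one hydrogen and two methoxy groups, a dimethyl acetal carbon.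

Which bonds change, and between which atoms? Two bonds break, both in methanol: H4-C4 and O7-H7. Two bonds form, both at the ketone: H4-C9 and H7-O5. H4 thus passes from carbon to carbon, and H7 from oxygen to oxygen. C4-O7 rises to a double bond, and C9-O5 drops to a single bond. The methylene carbon, the acetal carbon and all three methoxy groups keep every bond they have as drawn.

What is new in the products? Methanol has become formaldehyde, `C=O`, and the ketone has become the secondary alcohol `COC[C@@H:9]([OH:5])C(OC)OC`. Its C9 now bears four different groups and is drawn with one definite configuration.

The geometries come from B3LYP-D3(BJ)/def2-SVP; the barriers, electronic energies in the gas phase, count from the separated molecules. -6.2 kcal/mol: by so much this step's barrier moves from B3LYP/def2-SVP, 24.4 kcal/mol, to B3LYP-D3(BJ)/def2-SVP, 18.2 kcal/mol. The 75 steps of its class computed alike show -5.2 kcal/mol in the median for that change, eight of ten between -6.8 kcal/mol and -4.2 kcal/mol: this step lies inside that span. For a next step of this class computed alike: add the class's median to the barrier at B3LYP/def2-SVP and allow for 1.6 kcal/mol: in eight of ten or more of these steps the sum lay that near the barrier at B3LYP-D3(BJ)/def2-SVP. For this step the sum is 19.2 kcal/mol and the barrier at B3LYP-D3(BJ)/def2-SVP 18.2 kcal/mol: 1.0 kcal/mol apart, within the allowance; with nothing added the two barriers lie 6.2 kcal/mol apart; this step is itself among the 75 steps counted. This step's barrier is better taken from ωB97M-V/def2-TZVP, which on the same geometries gives 28.8 kcal/mol.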